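I look at the bonds to be made and broken in `O=C1CC[N+:7](=[CH2:5])[N-:9]1.Brc1ccc(C[C:1]#[CH:3])cc1>>O=C1CC[N:7]2[CH2:5][C:1](Cc3ccc(Br)cc3)=[CH:3][N:9]12`. C5-C1 forms. N9-C3 forms. C5-N7 drops to a single bond. The triple bond C1-C3 ends up as a double bond. Nothing else has to change in the drawing.

Now I read the partners. On the left is a five-membered ring with a carbonyl group and two adjacent nitrogens. N7 carries the positive formal charge and the methylene end C5. N9 carries the negative formal charge and is bonded to the carbonyl carbon. On the right is a terminal alkyne. C3 holds the hydrogen and C1 holds the para-bromobenzyl group. The product has two five-membered rings that share both nitrogens.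

As drawn, from left to right, this step is a 1,3-dipolar cycloaddition of an azomethine imine to an alkyne.

I fix the structures next. The saddle point and the minima on both sides were optimised at B3LYP-D3(BJ)/def2-SVP. Every other level I use is a single point on those structures. Three questions stay open. What does each level do to the barrier? How high is the barrier at each level? What reaction energy does each level give?

What follows is electronic energy at B3LYP-D3(BJ)/def2-SVP in the gas phase, with each barrier counted from the separated molecules, wherever nothing else is named.

I take the shifts one level at a time, and I start with the two levels that share a basis set. In electronic energy in the gas phase, the change from B3LYP-D3(BJ)/def2-SVP to B3LYP/6-31G(d)//B3LYP-D3(BJ)/def2-SVP raises the barrier, counted from the separated molecules, by 8.6 kcal/mol. In electronic energy in the gas phase, the change from B3LYP-D3(BJ)/def2-SVP to M06-2X/6-31G(d)//B3LYP-D3(BJ)/def2-SVP raises the barrier, counted from the separated molecules, by 1.8 kcal/mol. I turn to the level that keeps the basis set of the geometry. In electronic energy in the gas phase, the change from B3LYP-D3(BJ)/def2-SVP to PBE0-D3(BJ)/def2-SVP//B3LYP-D3(BJ)/def2-SVP lowers the barrier, counted from the separated molecules, by 1.5 kcal/mol. One level remains, and it brings a basis set of its own. In electronic energy in the gas phase, the change from B3LYP-D3(BJ)/def2-SVP to ωB97X-D/def2-TZVP//B3LYP-D3(BJ)/def2-SVP raises the barrier, counted from the separated molecules, by 6.4 kcal/mol.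

Now the heights themselves, in the same order of levels. One set of structures, the saddle point and the minima on both sides as optimised at B3LYP-D3(BJ)/def2-SVP, gives a barrier in electronic energy above the separated molecules in the gas phase of 4.9 kcal/mol at B3LYP-D3(BJ)/def2-SVP, 13.5 kcal/mol at B3LYP/6-31G(d), 6.7 kcal/mol at M06-2X/6-31G(d), 3.4 kcal/mol at PBE0-D3(BJ)/def2-SVP and 11.3 kcal/mol at ωB97X-D/def2-TZVP.

I move to the other end of the path, the product against the separated reactants. I write down a reaction energy that comes to -61.9 kcal/mol in electronic energy between the separate, relaxed molecules of the two sides at B3LYP-D3(BJ)/def2-SVP in the gas phase. I take a reaction energy that comes to -53.9 kcal/mol in electronic energy between the separate, relaxed molecules of the two sides at B3LYP/6-31G(d)//B3LYP-D3(BJ)/def2-SVP in the gas phase. Beside it I set a reaction energy that comes to -63.0 kcal/mol in electronic energy between the separate, relaxed molecules of the two sides at M06-2X/6-31G(d)//B3LYP-D3(BJ)/def2-SVP in the gas phase. Then I note a reaction energy that comes to -71.2 kcal/mol in electronic energy between the separate, relaxed molecules of the two sides at PBE0-D3(BJ)/def2-SVP//B3LYP-D3(BJ)/def2-SVP in the gas phase. I close on a reaction energy that comes to -59.5 kcal/mol in electronic energy between the separate, relaxed molecules of the two sides at ωB97X-D/def2-TZVP//B3LYP-D3(BJ)/def2-SVP in the gas phase.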